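`CC[C:2]#[N+:4][CH2-:8].COC[C:1]#[C:6]C>>CC[C:2]1=[N:4][CH2:8][C:1](COC)=[C:6]1C`

`CC[C:2]#[N+:4][CH2-:8].CC[C:1]#[C:6]C>>CC[C:2]1=[N:4][CH2:8][C:1](CC)=[C:6]1C`

Read from left to right, both reactions drawn here are of one class: each is a 1,3-dipolar cycloaddition of a nitrile ylide to an alkyne.

Same in the methoxymethyl member and the ethyl member: the ylide partner, `[CH2-:8][N+:4]#[C:2]CC`. An ethyl group sits on C2, C2 is triply bonded to N4, and N4 is joined to the methylene end C8. Formal charges as drawn: plus on N4, minus on C8. The other partner is an internal alkyne with C1 and C6 as its triply bonded carbons, and C6 carries a methyl group in both members. Two bonds form, C2-C6 and C8-C1, and none breaks outright. C6-C1 is drawn triple in the alkyne and double in the product.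

The one change is the group on C1. The methoxymethyl member has the alkyne `C[C:6]#[C:1]COC`, the ethyl member the alkyne `C[C:6]#[C:1]CC`. C8-C1 forms at C1, so the group stands directly on an atom that takes on a new bond. Each group is attached through a methylene carbon, which carries a methoxy oxygen in one member and a methyl carbon in the other.

The products are `CC[C:2]1=[N:4][CH2:8][C:1](COC)=[C:6]1C` and `CC[C:2]1=[N:4][CH2:8][C:1](CC)=[C:6]1C`. Each is a neutral five-membered ring with one nitrogen and two double bonds. Going round it: C2, N4, C8, C1, C6, with double bonds at C1-C6 and between C2 and N4, and C8 as the ring methylene.

At 1.0 kcal/mol or less a gap counts as too close to call; the kind of energy and the level stay the same throughout: electronic energy, at B3LYP-D3(BJ)/def2-SVP; the two barriers have the same kind of zero: the separated molecules; the energies in both media rest on the geometries optimised in the gas phase.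

In the gas phase the calculation gives 6.0 kcal/mol for the methoxymethyl member and 8.7 kcal/mol for the ethyl member: the two lie 2.7 kcal/mol apart, and the methoxymethyl member has the lower barrier.

In a conductor-like polarizable continuum model of acetonitrile one finds a barrier of 7.3 kcal/mol for the methoxymethyl member and of 10.6 kcal/mol for the ethyl member; between the two lies a gap of 3.3 kcal/mol, the methoxymethyl member being the lower.

From the gas phase to the conductor-like model of acetonitrile the methoxymethyl member's barrier moves by +1.3 kcal/mol and the ethyl member's by +1.9 kcal/mol; the gap, the ethyl member's barrier less the methoxymethyl member's, goes from +2.7 kcal/mol to +3.3 kcal/mol: a move of 0.6 kcal/mol.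

For the 164 pairs counted in this class, which 191 reactions make up, a gap moves by 0.5 kcal/mol in the median where a barrier moves by 1.8 kcal/mol (sizes alone), and by 0.9 kcal/mol or less in eight pairs of ten; the order that is called in the gas phase, in 113 pairs, stands in the conductor-like model of acetonitrile in 104, is turned round in none and is too close to call in 9; this pair is among those counted.

For a further pair of this class, the gap in the gas phase stands for the gap in the conductor-like model of acetonitrile, give or take 0.9 kcal/mol in eight cases of ten; the barriers themselves move at least twice as far: 1.8 kcal/mol in the median against 0.5 kcal/mol; none of these numbers says how accurate the continuum model is.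

This pair's own move of the gap, 0.6 kcal/mol, lies within the 0.9 kcal/mol that covers eight cases of ten; the methoxymethyl member has the lower barrier in the gas phase and in the conductor-like model of acetonitrile alike: the order holds.

How often such an estimate holds was counted on some computed cases of the class; for further cases it may hold less often.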